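`N#CC[N:7]=[N+:8]=[N-:3].C[C:6](C)=[CH2:5]>>C[C:6]1(C)[N:3]=[N:8][N:7](CC#N)[CH2:5]1`

`N#CC[N:7]=[N+:8]=[N-:3].C[C:6](C=O)=[CH2:5]>>C[C@:6]1(C=O)[N:3]=[N:8][N:7](CC#N)[CH2:5]1`

Read from left to right, both reactions drawn here are of one class: each is a 1,3-dipolar cycloaddition of an azide to an alkene.

A single group separates the two structures: where the methyl member has a methyl group on C6, the formyl member has a formyl group. Everything else in the drawings is common to both. The azide is a chain of three nitrogens, N7, N8 and N3, with a positive formal charge on N8 and a negative one on N3; N7 carries a cyanomethyl group. The alkene has a methylene end, C5, doubly bonded to C6, and C6 also bears a methyl group in both members. In both reactions two bonds form: N7-C5 and N3-C6. C5-C6 drops to a single bond, and so does N7-N8; no connection between atoms is lost. The changed group stands on C6, an atom that gains a bond, and its own atoms take no part in the bonds that form. Each product is a five-membered ring of N7, N8, N3, C6 and C5, with a double bond between N3 and N8 and the cyanomethyl group on N7. In the product of the methyl member C6 carries two methyl groups; in that of the formyl member it carries a methyl and a formyl group and is drawn with one configuration.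

Two barriers that lie 1.0 kcal/mol or less apart count as too close to call; a barrier means, for both members, the height above the separated molecules; every barrier below is an electronic energy at B3LYP-D3(BJ)/def2-SVP; both media are asked on one set of geometries, optimised in the gas phase.

For the methyl member the barrier in the gas phase is 13.2 kcal/mol, for the formyl member it is 12.1 kcal/mol; between the two lies a gap of 1.1 kcal/mol, the formyl member being the lower.

In a conductor-like polarizable continuum model of toluene the barrier is 14.3 kcal/mol for the methyl member and 12.7 kcal/mol for the formyl member: the two lie 1.6 kcal/mol apart, and the formyl member has the lower barrier.

Between the gas phase and the conductor-like model of toluene the two barriers move by +1.1 kcal/mol (the methyl member) and +0.6 kcal/mol (the formyl member); the gap, the formyl member's barrier less the methyl member's, goes from -1.1 kcal/mol to -1.6 kcal/mol: a move of 0.5 kcal/mol.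

Over 490 counted pairs, made of 505 reactions of this class, the same change of medium moves a barrier by 0.8 kcal/mol in the median and a pair's gap by 0.3 kcal/mol, sizes without sign; eight of ten gaps move by 0.6 kcal/mol or less; the order that is called in the gas phase, in 278 pairs, stands in the conductor-like model of toluene in 253, is turned round in none and is too close to call in 25; the count holds this pair too.

As for a further pair of this class, take the gap in the gas phase as the estimate of the gap in the conductor-like model of toluene, usually to within 0.6 kcal/mol; the barriers themselves move at least twice as far: 0.8 kcal/mol in the median against 0.3 kcal/mol; the 0.6 kcal/mol comes from the spread of the gaps' moves and holds nothing of the error of the continuum model.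

This pair's own move of the gap, 0.5 kcal/mol, lies within the 0.6 kcal/mol of eight in ten; the formyl member has the lower barrier in the gas phase and in the conductor-like model of toluene alike: the order holds.

How often such an estimate holds was counted on some computed cases of the class; for further cases it may hold less often.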